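`C[C@:1]1([CH:6]=O)[CH:8]=[CH:5][CH:2]=[C:4]1c1ccc(C(F)(F)F)cc1`

A: Look at C1 in the reactant. This ring carbon carries a methyl group and a formyl group, whose carbon is C6. Its ring neighbours are C8, which bears one hydrogen, and C4, which carries the phenyl ring with the trifluoromethyl group.

B: And the change as drawn?

A: The step runs `C[C@:1]1([CH:6]=O)[CH:8]=[CH:5][CH:2]=[C:4]1c1ccc(C(F)(F)F)cc1>>C[C:1]1=[C:4](c2ccc(C(F)(F)F)cc2)[CH:2]=[CH:5][C@@H:8]1[CH:6]=O`. C6-C8 forms and C6-C1 breaks. C1-C4 rises to a double bond and C5-C2 rises to a double bond, while C8-C5 drops to a single bond and C2-C4 drops to a single bond.

A: As drawn, from left to right, this step is a [1,5]-sigmatropic shift of an acyl group around a cyclopentadiene ring.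

B: How high is the barrier of this step? And which number do we mean by "the barrier": which kind of energy, counted from where?

A: Barriers are counted from the reactant at its lowest located minimum; unless something else is named they are given in electronic energy, in the gas phase, at ωB97M-V/def2-TZVP//B3LYP-D3(BJ)/def2-SVP. The saddle point carries a 16.0 kcal/mol barrier in electronic energy above the reactant at its lowest located minimum at ωB97M-V/def2-TZVP//B3LYP-D3(BJ)/def2-SVP in the gas phase.

B: What happens once zero-point energy comes in?

A: The step then has a 15.1 kcal/mol barrier in electronic energy with zero-point energy above the reactant at its lowest located minimum at ωB97M-V/def2-TZVP//B3LYP-D3(BJ)/def2-SVP in the gas phase.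

B: Enthalpy?

A: That count gives a 14.8 kcal/mol barrier in enthalpy above the reactant at its lowest located minimum at ωB97M-V/def2-TZVP//B3LYP-D3(BJ)/def2-SVP in the gas phase.

B: And free energy?

A: The harmonic treatment gives a 15.4 kcal/mol barrier in free energy (harmonic, 1 atm) above the reactant at its lowest located minimum at ωB97M-V/def2-TZVP//B3LYP-D3(BJ)/def2-SVP in the gas phase.

B: How does that shift look at the level of the geometries?

A: Going from electronic energy to free energy (harmonic, 1 atm) at B3LYP-D3(BJ)/def2-SVP in the gas phase moves the barrier, counted from the reactant at its lowest located minimum, by 0.6 kcal/mol, which counts as about the same.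

B: What about the soft vibrations?

A: The treatment after Grimme gives each vibration an entropy between that of a harmonic oscillator and that of a free rotor, nearer the rotor the softer the vibration, and it leaves zero-point energy and enthalpy harmonic. The step then has a 15.4 kcal/mol barrier in free energy (low modes after Grimme, 1 atm) above the reactant at its lowest located minimum at ωB97M-V/def2-TZVP//B3LYP-D3(BJ)/def2-SVP in the gas phase.

B: And the standard state?

A: The harmonic treatment at the molar standard state gives a 15.4 kcal/mol barrier in free energy (harmonic, 1 M) above the reactant at its lowest located minimum at ωB97M-V/def2-TZVP//B3LYP-D3(BJ)/def2-SVP in the gas phase. The Grimme treatment at that state gives a 15.4 kcal/mol barrier in free energy (low modes after Grimme, 1 M) above the reactant at its lowest located minimum at ωB97M-V/def2-TZVP//B3LYP-D3(BJ)/def2-SVP in the gas phase.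

B: The minimum at the reactant end of the path is a starting point of its own. What does a count from there give?

A: The saddle point stands at a 16.0 kcal/mol barrier in electronic energy above the minimum at the reactant end of the path at ωB97M-V/def2-TZVP//B3LYP-D3(BJ)/def2-SVP in the gas phase.

B: Where does the step lead?

A: The geometry level returns a reaction energy in electronic energy between the minima at the two ends of the path at B3LYP-D3(BJ)/def2-SVP in the gas phase that comes to 1.2 kcal/mol. The path ends with a reaction energy in electronic energy between the minima at the two ends of the path at ωB97M-V/def2-TZVP//B3LYP-D3(BJ)/def2-SVP in the gas phase that comes to 0.3 kcal/mol.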